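At the saddle point of this step, which of the two oxygens has the acid proton closer to it? The step as drawn: `O(C)c1ccc(cc1)Oc1c([CH:4]=[O:6])c(nn1-c1ccccc1)C.[OH:2]C([C@H]1[N:1](CCC1)/[CH:5]=[CH:8]/C)=O>>O=C([C@@H]1CCC/[N+:1]1=[CH:5]\[C@@H:8](C)[C@@H:4](c1c(C)nn(c1Oc1ccc(cc1)OC)-c1ccccc1)[OH:6])[O-:2]`. In kind, the step is an addition of a proline enamine to an aldehyde.

Reading the drawing, left side: C4 is the aldehyde carbon, double-bonded to O6 and attached to a five-membered ring with two adjacent nitrogens. The ring carbons on either side of that attachment carry the methoxyphenoxy group and a methyl group, and a phenyl group is on one ring nitrogen. In the enamine, C8 carries a methyl group and is double-bonded to C5, and C5 is bonded to N1 of a second five-membered ring. The ring carbon next to N1 holds the carboxylic acid, and O2 of that acid bears H2.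

Two bonds form, C4-C8 and O6-H2, and one breaks, H2-O2. C5-C8 becomes single, N1-C5 turns into a double bond, and C4-O6 drops to a single bond. The product has a positive charge on N1, a negative charge on the carboxylate and a hydroxyl group at O6.

Open for me: how close are C4 and C8 at the saddle point? Where is H2? The optimised structure shows C4-C8 of length 1.93 Å at the saddle point, set beside C4-C8 at 1.56 Å at the product end of the path. Now H2, caught between O2 and O6. H2-O2 at the transition state, 1.07 Å, is shorter than O6-H2, 1.39 Å. The reference lengths for these two bonds are H2-O2 at 0.98 Å at the path's start and O6-H2 at 0.99 Å in the path's last minimum.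

What do the bond orders say? The bond orders are of Wiberg's kind, from GFN2-xTB. For the three bonds to the drawn changes, the saddle point has C4-C8 with a bond order of 0.46 in the transition state, O6-H2 with a bond order of 0.23 and H2-O2 with a bond order of 0.60. Of the bonds drawn double on one side and single on the other, the computation shows C5-C8 with a bond order of 1.34, N1-C5 with a bond order of 1.43 and C4-O6 with a bond order of 1.37.

Now the energy: how high is this step? Numbers mean gas-phase electronic energy, counted from the two partners' complex, except where stated. Both energies and geometries come from a neural network potential, OrbMol v2. For this step the computation yields a barrier of 19.6 kcal/mol. And the balance between the two sides? Here this step has a 4.0 kcal/mol reaction energy, from the first minimum to the last. The path started from a single initial conformer. The potential imitates ωB97M-V/def2-TZVPD. A shift fitted to DFT on steps of this kind lowered the energy of the saddle point by three tenths of a kcal/mol.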